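I start with what is drawn. The reactant is `C1C[CH2:5][CH:4]=[CH:2][CH2:3]O1`, a ring of seven atoms with one oxygen in it. C2 and C4 share the double bond. C3 sits next to C2, carries H3, and is bonded to the ring oxygen. C5 sits next to C4, carries H5, and its other ring neighbour is a methylene carbon. The two flanking carbons differ in one respect: one has oxygen on it, one has carbon.

Now the bonds. C3-H3 breaks. C5-H5 breaks. H3-H5 forms, and dihydrogen leaves as `[H][H]`. In the carbon chain, C3-C2 rises to a double bond, C2-C4 drops to a single bond, and C4-C5 rises to a double bond. The organic product is `C1C[CH:5]=[CH:4][CH:2]=[CH:3]O1`, with two double bonds in a row and the oxygen on C3 at one end. The reacting atoms H3, C3, C2, C4, C5 and H5 make a ring of six at the transition state.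

What would one expect from this alone? The forecaster reasoned that two carbon-hydrogen bonds are given up for conjugation only, so the transition state should be late. The forecaster argued that the lone pair on the oxygen would weaken C3-H3, so that C3-H3 would change before C5-H5. The forecaster inferred that such an uneven departure would give the path two stages. It reasoned that a hydrogen loss of this kind should carry a high barrier.

Now I walk the path. I fix the conventions before any number: barriers are counted from the minimum at the reactant end of the path; unless something else is named they are given in electronic energy, in the gas phase, at B3LYP-D3(BJ)/def2-SVP. For the bonds, the bond orders are of Wiberg's kind, in the IAO basis and the charges are IAO charges.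

I pick a point on the way up and look at both carbon-hydrogen bonds side by side, with the gap between the two hydrogens. The calculation gives this much: 26% into the stretch of the path in which the bonds change, the electronic energy at B3LYP-D3(BJ)/def2-SVP in the gas phase stands at 51.9 kcal/mol above the minimum at the reactant end of the path; H3-H5 is 1.14 Å long (bond order 0.27), C3-H3 is 1.46 Å long (0.59), C5-H5 is 1.41 Å long (0.62).

How high is the top? The calculation gives a barrier of 56.9 kcal/mol in electronic energy above the minimum at the reactant end of the path at B3LYP-D3(BJ)/def2-SVP in the gas phase. On the same geometry it gives a barrier of 63.9 kcal/mol in electronic energy above the minimum at the reactant end of the path at ωB97M-V/def2-TZVP//B3LYP-D3(BJ)/def2-SVP in the gas phase. On the height, the blind forecast of 62.0 kcal/mol for the barrier in electronic energy above the minimum at the reactant end of the path at B3LYP-D3(BJ)/def2-SVP in the gas phase came out 5.1 kcal/mol too high.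

Where does the top sit among the bond changes? According to the calculation, the transition state lies at 42% of the stretch of the path in which the bonds change. On its position, the blind forecast that the transition state would be late does not hold: judged by how far the bond changes have come, the transition state is central.

Next I ask about the two bonds to hydrogen at that top. In the calculation, C3-H3 and C5-H5 are about equally far along at the transition state. I check this against their halfway marks, where C3-H3 reaches half of its change at 34% of the stretch of the path in which the bonds change and C5-H5 reaches half of its change at 35% of that stretch. On the sequence, the blind forecast that C3-H3 would change before C5-H5 along the path does not hold: along the path C3-H3 and C5-H5 change together. On the course of the path as a whole, the forecast that the path would run in two stages does not hold: along the path the bonds change in one stage.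

What remains is the product end. There I look at whether dihydrogen is a molecule of its own and how distant it is from C3 and C5. The calculation places the end of the bond changes like this: 99% into the stretch of the path in which the bonds change, the electronic energy at B3LYP-D3(BJ)/def2-SVP in the gas phase stands at 40.0 kcal/mol above the minimum at the reactant end of the path; H3-H5 is 0.76 Å long (bond order 0.93), C3-H3 is 2.18 Å long (0.04), C5-H5 is 2.09 Å long (0.05).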